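`Oc1ccc([C@H:5]([CH2:7][CH:2]=[CH2:6])[CH:1]=[CH2:3])cc1`

C6-C3 has to form and C7-C5 has to break, and the reaction as drawn carries both: `Oc1ccc([C@H:5]([CH2:7][CH:2]=[CH2:6])[CH:1]=[CH2:3])cc1>>Oc1ccc(/[CH:5]=[CH:1]/[CH2:3][CH2:6][CH:2]=[CH2:7])cc1`. The step drawn here, read from left to right, is a Cope rearrangement.

What is the reactant? It is a phenol. Para to the hydroxyl group, the benzene ring holds C5, the one stereocentre of the molecule. C5 bears one hydrogen, the ring, C1 and C7. C1 carries one hydrogen and is double-bonded to the methylene end C3. C7 is a methylene group joined to C2, and C2, with one hydrogen, is double-bonded to the methylene end C6. Read from end to end, the chain runs C3, C1, C5, C7, C2, C6: six carbons with a double bond at each end and the single bond C7-C5 in the middle.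

Which atoms meet? The two ends of that chain, C3 and C6, each with two hydrogens and no substituent. C6-C3 forms between them. At the saddle point the six reacting atoms form a ring, in the shape of a boat. Of these atoms, C5 alone carries a substituent, the hydroxyphenyl ring.

What becomes of the other bonds? C7-C5 breaks. C6-C2 drops to a single bond, and so does C1-C3. C2-C7 rises to a double bond, and so does C5-C1.

What does the product carry? The ring now stands on an alkene carbon, C5, with one hydrogen, and the C5-C1 double bond is drawn trans. C3 and C6 are neighbouring methylene groups, and C7 is the methylene end of a double bond. The stereocentre at C5 is gone.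

Both barriers are electronic energies in the gas phase, counted from the reactant at its lowest located minimum, on geometries from B3LYP-D3(BJ)/def2-SVP. From B3LYP-D3(BJ)/def2-SVP to ωB97M-V/def2-TZVP this step's barrier goes from 34.3 kcal/mol to 43.9 kcal/mol: by +9.6 kcal/mol. Among the 506 steps of its class computed alike the median move is +7.2 kcal/mol; between +5.5 kcal/mol and +9.3 kcal/mol lie eight of ten: this step lies over the upper end of that span. For a next step of this class computed alike: add the class's median to the barrier at B3LYP-D3(BJ)/def2-SVP and allow for 2.1 kcal/mol: so near the sum came to the barrier at ωB97M-V/def2-TZVP in eight of ten or more of these steps. Held against this step: the sum, 41.5 kcal/mol, lies 2.4 kcal/mol from the barrier at ωB97M-V/def2-TZVP, 43.9 kcal/mol: outside the allowance.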